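`O=[S:1]1(=O)[CH2:8][C:5](Cl)=[CH:9][C@H:6]1c1ccccc1`

Two bonds have to be broken, C8-S1 and C6-S1, and no pair of atoms that stands apart on the left is joined on the right: `O=[S:1]1(=O)[CH2:8][C:5](Cl)=[CH:9][C@H:6]1c1ccccc1>>O=[S:1]=O.Cl[C:5](=[CH2:8])/[CH:9]=[CH:6]/c1ccccc1`. As drawn, from left to right, this step is a cheletropic loss of sulfur dioxide from a 3-sulfolene to a diene.

On the left stands one molecule, a five-membered ring of one sulfur and four carbons. S1 sits between C8 and C6 and carries two doubly bonded oxygens. C8 is a methylene carbon. C6 carries one hydrogen and a phenyl group, and it is drawn as a stereocentre. C5 bears the chlorine and is double-bonded to C9, which carries one hydrogen. On the right stand two molecules. One is sulfur dioxide, made up of S1 and its two oxygens, with no bond to carbon. The other is an open chain of four carbons, running C8, C5, C9, C6. C8-C5 rises to a double bond and C9-C6 rises to a double bond, and C5-C9 drops to a single bond. C8 becomes the methylene end of the chain, with its new double bond running to the chlorine-bearing C5. C6 is no longer a stereocentre, and the C9-C6 double bond is drawn trans, with C5 and the phenyl group on opposite sides.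

The class is one in which one molecule becomes two; for both reaction energies the reactant side's energy is taken off the product side's: a difference between the separate, relaxed molecules of the two sides; everything here is at B3LYP-D3(BJ)/def2-SVP in the gas phase, the geometries and harmonic frequencies too; 298.15 K, every species an ideal gas at 1 atm. A correction of -16.4 kcal/mol leads from this step's reaction energy of 2.7 kcal/mol in electronic energy to -13.7 kcal/mol in free energy. -14.2 kcal/mol is the entropy term by itself: splitting one molecule into two trades vibration for translation and rotation; zero-point energy and thermal enthalpy make up the other -2.2 kcal/mol of the correction. Over all 8,144 computed steps in which one molecule becomes two, whatever their class, none larger than 24 non-hydrogen atoms, the middle one of the corrections is -15.1 kcal/mol; four in five stay between -17.1 kcal/mol and -13.3 kcal/mol; for a step whose class is not counted, that gives: electronic reaction energy less 15.1 kcal/mol, margin 2.0 kcal/mol. That margin comes from the steps counted, most of which lose a small molecule, and does not hold for every class: many steps that split a molecule take off about 18 kcal/mol. Counting this class alone, 493 steps give a median correction of -16.5 kcal/mol, four in five between -17.4 kcal/mol and -15.9 kcal/mol; the step told here stands inside that range. The finer rule puts the reaction energy in free energy of a further step of the class at its electronic reaction energy less 16.5 kcal/mol, margin 0.9 kcal/mol (how far that range reaches from its median); both margins are on the correction between the two kinds of energy, neither on the level's own error. Here the rule by the count of molecules yields -12.4 kcal/mol and the calculation -13.7 kcal/mol: a gap of 1.3 kcal/mol, inside that rule's margin of 2.0 kcal/mol. The class's rule, worked likewise: 2.7 kcal/mol less 16.5 kcal/mol gives -13.8 kcal/mol, 0.1 kcal/mol from the computed -13.7 kcal/mol, inside the class's margin of 0.9 kcal/mol; on this step the class's rule is the closer of the two. This step's electronic reaction energy is better taken from ωB97M-V/def2-TZVP, which on the same geometries gives +12.7 kcal/mol.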